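Take the step `NC[NH:7][C:8](=O)[CH3:6]>>NC[N:7]=[C:8]=O.[CH4:6]`, in which an acetamide gives up methane and leaves an isocyanate. How high is the barrier, and what is the reaction energy? The energies are electronic energies at B3LYP-D3/TZVP in the gas phase, each side as the set optimised it, each molecule on its own: the energies and the saddle point come from the RGD1 data set, which assigned the saddle point to this reaction with a trained classifier and reports no path followed from it at a DFT level. Ours are the bond orders (Wiberg, IAO basis) and the IAO charges, at B3LYP-D3(BJ)/def2-SVP on the set's geometries.

What has to be known before any energy can be named? Read the drawn structures. In the reactant N7 carries H7 and is bonded to the carbonyl carbon C8, which holds the methyl carbon C6. In the products the former H7 sits on C6 as methane, and N7 is joined to C8 by a double bond. So N7-H7 breaks, C6-C8 breaks, and C6-H7 forms. N7-C8 rises to a double bond.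

Which atoms must come close for this? H7, N7, C8 and C6 are the four reacting atoms, and at the transition state they form a ring of four atoms. What distances does such a ring have? The optimised saddle point shows C6-H7 at 1.38 Å and N7-H7 at 1.33 Å and C6-C8 at 1.99 Å at the transition state.

How much bonding remains in the two breaking bonds? On this the bond orders speak: the bond order of N7-H7 at the transition state, 0.37, and that of C6-C8, 0.42, are about the same. What has the new bond to show beside them? The analysis assigns C6-H7 with a bond order of 0.35 at the transition state. And the bond between nitrogen and the carbonyl carbon? It appears as N7-C8 with a bond order of 1.52.

How far has each bond changed? For the two breaking bonds, N7-H7 stands at 59% of its change in bond order, and C6-C8 stands at 57% of its change in bond order. For the forming bond, C6-H7 stands at 36% of its change in bond order. Where does that place the saddle point between the two sides? On average the three forming and breaking bonds stand at 51% of their change in bond order, and the transition state is central.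

Now the energies. How high is the climb? The calculation finds a barrier above the reactant that comes to 84.2 kcal/mol. What separates the two sides? The computed answer is a reaction energy of 15.6 kcal/mol. What does the back reaction of methane with the isocyanate face? It meets a reverse barrier above the separate products that comes to 68.6 kcal/mol.

The answer: a barrier of 84.2 kcal/mol above the reactant at B3LYP-D3/TZVP; a reaction energy of 15.6 kcal/mol at B3LYP-D3/TZVP.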